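Let us begin with what the forecaster could see, and what not. On the board it had the two drawn molecules, the product, the bonds that change, and the method that was going to be used. It had no energy, no length and no bond order from the calculation.

We write the whole step out: `[H]/[N:6]=[CH:2]\C.C[C:3](=[C:4]=N)[CH2:5]C>>[H]/N=[C:4](/[C:3](C)=[CH:5]\C)[CH:2](C)[NH2:6]`. To name the players, partner A is `C[CH2:5][C:3](C)=[C:4]=N`, which bears C3, C4, C5 and H5, and partner B is `[H]/[N:6]=[CH:2]\C`, which bears C2 and N6. Reading the drawing only, two bonds form, C2-C4 and N6-H5, and one bond, C5-H5, breaks. The drawn double bond C4-C3 drops to a single bond, the drawn single bond C3-C5 rises to a double bond, and the drawn double bond C2-N6 drops to a single bond. The reacting atoms C2, C4, C3, C5, H5 and N6 make up a ring of six atoms at the transition state.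

Now the reasoning from the drawing alone. The forecaster pictured an ene-type hydrogen shift around that ring, with the ketenimine as the ene partner and the imine as the enophile. It reasoned that no separation of charge would be needed. On the barrier, the forecaster judged the imine to be a weak enophile and thought that neither partner was strongly activated. It reasoned further that a stabilising contact within the complex of the two molecules would have to be partly given up on the way to the saddle point. From this it expected a barrier in the range that it thought typical of unactivated ene reactions. On the geometry, the forecaster expected the new carbon-carbon contact to stand well beyond a single-bond length, and it expected the breaking bond to hydrogen to be stretched with the hydrogen roughly midway to nitrogen. The forecaster assumed that both events would be roughly midway, and it concluded that the transition state should be central.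

We turn to the optimised saddle point, and we take the geometry bond by bond. For the new carbon-carbon bond the calculation finds C2-C4 at 2.35 Å at the transition state, against C2-C4 at 1.54 Å at the product end of the path. The blind forecast of 2.15 Å for C2-C4 at the transition state was 0.20 Å too short. The bond that lets the hydrogen go starts with C5-H5 at 1.10 Å at the reactant end of the path, and the saddle point has C5-H5 at 1.41 Å at the transition state. On that stretch: the forecast of 1.35 Å for C5-H5 was 0.06 Å too short, which counts as a hit. On the receiving side of the hydrogen we find N6-H5 at 1.27 Å, on the way to N6-H5 at 1.02 Å at the product end of the path.

How far has each bond come in terms of bonding? A word on the conventions before we go on: the bond orders are of Wiberg's kind, in the IAO basis and the charges are IAO charges, at B3LYP-D3(BJ)/def2-SVP. In the computed structure, C2-C4 stands at 30% of its change in bond order at the transition state. For the two bonds to hydrogen, N6-H5 stands at 54% of its change in bond order, and C5-H5 stands at 58% of its change in bond order. The forecaster had put both events roughly midway, but the new carbon-carbon bond has come less far than that. Over the ring as a whole, the three forming and breaking bonds have made 47% of their change in bond order on average. Concerning the place of the saddle point on the path, the blind forecast that the transition state would be central holds: the saddle point is central. As for the flow of charge between the two molecules, partner A has given up 0.08 e of charge at the transition state.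

What remains on our board is the energy. The convention comes before the values: energies are given in electronic energy at ωB97M-V/def2-TZVP//B3LYP-D3(BJ)/def2-SVP in the gas phase, unless something else is named, and a barrier is counted from the complex of the two partners. The end of the path lies at a -22.8 kcal/mol reaction energy in electronic energy between the minima at the two ends of the path at ωB97M-V/def2-TZVP//B3LYP-D3(BJ)/def2-SVP in the gas phase. For the height of the saddle point we have three functionals on one set of structures: keeping the structures of the saddle point and of the minima on both sides as B3LYP-D3(BJ)/def2-SVP gave them, the barrier in electronic energy above the complex of the two partners in the gas phase is 30.7 kcal/mol at B3LYP-D3(BJ)/def2-SVP, 38.3 kcal/mol at M06-2X/def2-TZVP and 39.3 kcal/mol at ωB97M-V/def2-TZVP. The blind forecast of 31.0 kcal/mol for the barrier in electronic energy above the complex of the two partners at ωB97M-V/def2-TZVP//B3LYP-D3(BJ)/def2-SVP in the gas phase was 8.3 kcal/mol too low.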